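I start with what the forecaster could see, and what it could not. It saw the two drawn molecules, the product, and the list of bonds that change. It saw no energy, no length and no bond order. I put myself in the same chair and look at the drawing.

The whole step is `CC(C)(C)OC(=O)[CH:5]=[N+:9]=[N-:2].CS[CH:7]=[CH2:4]>>CS[C@@H:7]1[N:2]=[N:9][C@@H:5](C(=O)OC(C)(C)C)[CH2:4]1`. To fix the names: partner A is `CC(C)(C)OC(=O)[CH:5]=[N+:9]=[N-:2]`, which bears N2, C5 and N9, and partner B is `[CH2:4]=[CH:7]SC`, which bears C4 and C7. In partner A the chain runs from C5 through N9 to N2. C5 carries the ester group. In partner B the double bond joins C4 and C7. C7 carries the methylthio group, and C4 is the methylene end. In the product `CS[C@H:7]1[CH2:4][C@H:5](C(=O)OC(C)(C)C)[N:9]=[N:2]1` these atoms are joined in a ring of five, so a ring closes. C5-C4 forms. N2-C7 forms. C4-C7 drops to a single bond, and so does C5-N9.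

Now the forecaster's line of thought. The forecaster reasoned that the ester group pulls electrons out of the three-atom chain, so that this chain should act as the acceptor. It expected C5 to be the electrophilic end, probably mistakenly, since in a diazo ester that end is usually the terminal nitrogen, here N2. The forecaster thought that the sulfur lone pair should make the alkene the donor. It expected C4 to be the nucleophilic carbon and C7 to be the place where sulfur could support positive charge. C4 would therefore attack C5, and N2 was expected to come in from a greater distance. The forecaster pictured one short contact and one much longer contact. It judged that this pairing of orbitals should be a good one, so that the climb should stay moderate. The forecaster argued that long forming bonds and moderate changes of geometry should place the saddle point early.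

I turn to the calculation, geometry to begin with. At the saddle point the reacting atoms form a ring of five atoms, with the ester carbonyl group s-trans to the C5-N9 double bond. I ask about the carbon-carbon contact. The optimised structure has C5-C4 at 2.16 Å at the transition state. On this distance, the forecast of 2.20 Å for C5-C4 was 0.04 Å too long, which counts as a hit. Next the nitrogen-carbon contact, where I find N2-C7 at 2.27 Å. The forecast of 2.60 Å for N2-C7 was 0.33 Å too long. For scale I note the end of the path, with C5-C4 at 1.54 Å at the product end of the path and N2-C7 at 1.49 Å.

How far along are the bonds? One convention before I answer: charges are IAO charges and bond orders are Wiberg bond orders in the IAO basis, at B3LYP-D3(BJ)/def2-SVP. For the carbon-carbon bond, C5-C4 has covered 40% of the way to its product bond order at the transition state. For the other bond, N2-C7 has covered 33% of the way to its product bond order. In the mean, on average the two forming bonds stand at 36% of their change in bond order. Regarding the position of the saddle point on the path, the blind forecast that the transition state would be early holds: the transition state is early.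

What do the orbitals look like? In the frontier orbitals, the gap from the HOMO of partner B to the LUMO of partner A at B3LYP-D3(BJ)/def2-SVP, 3.9 eV, is smaller than the gap from the HOMO of partner A to the LUMO of partner B at B3LYP-D3(BJ)/def2-SVP, 6.8 eV.

Now the energies, and again a convention comes in: barriers are counted from the separated molecules; unless something else is named they are given in electronic energy, in the gas phase, at ωB97M-V/def2-TZVP//B3LYP-D3(BJ)/def2-SVP. I want to know what the climb is made of. In the split into parts, the 23.9 kcal/mol of electronic energy to distort partner A, the 7.5 kcal/mol of electronic energy to distort partner B and the electronic interaction energy of -17.0 kcal/mol between them add up to the barrier of 14.4 kcal/mol in electronic energy above the separated molecules at B3LYP-D3(BJ)/def2-SVP in the gas phase. The other end of the reaction shows a reaction energy in electronic energy between the separate, relaxed molecules of the two sides at ωB97M-V/def2-TZVP//B3LYP-D3(BJ)/def2-SVP in the gas phase that comes to -33.3 kcal/mol. How high is the climb at the reference level? I arrive at a barrier in electronic energy above the separated molecules at ωB97M-V/def2-TZVP//B3LYP-D3(BJ)/def2-SVP in the gas phase that comes to 18.3 kcal/mol. As to that height, the blind forecast of 17.0 kcal/mol for the barrier in electronic energy above the separated molecules at ωB97M-V/def2-TZVP//B3LYP-D3(BJ)/def2-SVP in the gas phase was 1.3 kcal/mol too low, which counts as a hit.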